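In the substrate `O=[C:7](C(C)(C)[C@H](n1ccnc1)c1ccc(Nc2ccccc2)cc1)[O-:5]`, O5 is one of the two oxygens of a carboxylate group with a formal negative charge. Its carbon, C7, stands on a quaternary carbon that bears two methyl groups and a methine carbon. That methine carbon carries an imidazole ring, joined through nitrogen, and a phenyl ring with a phenylamino group. In the bromomethane `[CH3:4][Br:2]`, C4 is a methyl carbon that bears three hydrogens and Br2. The products are the methyl ester `c1nccn1[C@@H](C(C)([C:7](=O)[O:5][CH3:4])C)c1ccc(Nc2ccccc2)cc1` and bromide `[Br-:2]`. Between these structures one bond forms, O5-C4, and one bond breaks, C4-Br2.

The step is a halide displacement at carbon by a carboxylate.

The forecaster reasoned that bromide was a much weaker base than a carboxylate, so the step should be clearly exothermic and its transition state should be early. The forecaster thought that the carboxylate charge was delocalised over two oxygens, which should make the oxygen a weaker nucleophile than a small, hard anion. The forecaster argued that nearby polarised hydrogens would stabilise the carboxylate, and that this stabilisation would be partly lost as charge moved toward bromide. That loss should raise the barrier slightly. The forecaster reasoned that the partners were associated beforehand, so the climb should carry a small entropic penalty. From an early transition state one would expect a forming O5-C4 bond that stays long and a breaking C4-Br2 bond that stays short of cleavage.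

The optimised structures give C4-Br2 measuring 1.97 Å in the path's first minimum. Next comes lengths of 2.04 Å for O5-C4 and 2.38 Å for C4-Br2 in the transition structure. The finished ester carries O5-C4 of length 1.44 Å in the path's last minimum. For the forming bond, the blind forecast of 2.03 Å for O5-C4 at the saddle point was 0.01 Å too short. The forecast of 2.27 Å for C4-Br2 proved 0.11 Å too short.

Wiberg bond orders and charges are those of GFN2-xTB. The two reacting bonds show a bond order of 0.31 for O5-C4 in the transition state and a bond order of 0.58 for C4-Br2. The carboxylate bond to the attacking oxygen has a bond order of 1.40 for C7-O5. Which partner gives electrons? The substrate has given up charge at the saddle point, and the bromomethane has taken up charge at the transition state.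

How high is the climb? The source of the energies and structures is a neural network potential named OrbMol v2. Gas-phase free energy (low modes after Grimme, at 298 K and 1 atm) is meant, measured from the complex of the two partners, unless noted. The calculation arrives at a barrier that comes to 11.9 kcal/mol. The blind guess of 15.0 kcal/mol for the barrier was 3.1 kcal/mol too high. The barrier comes from a single initial conformer. The potential was fitted to ωB97M-V/def2-TZVPD.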